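The question is how the reaction `O=C1CC[N+:2](=[CH2:4])[N-:5]1.C1CC1[N:9]=[CH2:8]>>O=C1CC[N:2]2[CH2:4][CH2:8][N:9](C3CC3)[N:5]12` runs from the two reactants to the product, bond by bond.

C4-C8 forms and N5-N9 forms, each between the two partners. C4-N2 drops to a single bond, and C8-N9 drops to a single bond. The first partner, `[CH2:4]=[N+:2]1CCC(=O)[N-:5]1`, is a five-membered ring of three carbons and two nitrogens, with a carbonyl group in it. N2 carries the positive formal charge and holds the methylene carbon C4 outside the ring by a double bond. N5, its neighbour in the ring, carries the negative formal charge and is also bonded to the carbonyl carbon. The second partner, `[CH2:8]=[N:9]C1CC1`, has the double bond C8-N9: C8 is a methylene carbon, and N9 bears the cyclopropyl group. C4 is the carbon that meets C8, and N5 is the nitrogen that meets N9, so a new ring closes through N2, C4, C8, N9 and N5. C4 and C8 end up as neighbouring methylene groups between N2 and N9. The product `O=C1CCN2CCN(C3CC3)N12` has two five-membered rings that share one nitrogen-nitrogen bond, and every atom of the two partners stands in it. The carbonyl group and the cyclopropyl group hold no changing bond as drawn.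

As drawn, from left to right, this step is a 1,3-dipolar cycloaddition of an azomethine imine to an imine. This way round is computed here as a rival to the other one; whether partners of these two kinds take it in an experiment is not said here.

The transition state on this path is endo. For all that comes, the level is B3LYP-D3(BJ)/def2-SVP in the gas phase and the energies are given in electronic energy, unless something else is named; a barrier is counted from the complex of the two partners. For the bonds, by bond order is meant the Wiberg bond order in the IAO basis, by charge the IAO charge.

The pairs to watch are C4 with C8 and N5 with N9: at 2% of the stretch of the path in which the bonds change the electronic energy at B3LYP-D3(BJ)/def2-SVP in the gas phase is 10.3 kcal/mol above the complex of the two partners, with C4-C8 at 2.59 Å (bond order 0.07), N5-N9 at 2.73 Å (0.04).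

Where does the transition state lie on this way? The transition state comes at 37% of the stretch of the path in which the bonds change. Judged by how far the bond changes have come at the transition state, 40% on average (under 40% early, over 60% late), the transition state is central; the per cent of the stretch says where it lies on the way, which is another measure.

How high does it stand? The climb comes out as a 23.6 kcal/mol barrier in electronic energy above the complex of the two partners at B3LYP-D3(BJ)/def2-SVP in the gas phase, beside a 28.2 kcal/mol barrier in electronic energy above the complex of the two partners at ωB97M-V/def2-TZVP//B3LYP-D3(BJ)/def2-SVP in the gas phase.

Do C4-C8 and N5-N9 change together or one after the other? Along the path C4-C8 changes before N5-N9. C4-C8 reaches half of its change at 34% of the stretch of the path in which the bonds change, and N5-N9 reaches half of its change at 65% of that stretch. Along the path the bonds change in one stage.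

Back to the same four atoms, C4, C8, N5 and N9: at 100% of the stretch of the path in which the bonds change the electronic energy at B3LYP-D3(BJ)/def2-SVP in the gas phase is 7.7 kcal/mol above the complex of the two partners, with C4-C8 at 1.54 Å (bond order 0.98), N5-N9 at 1.52 Å (0.90).

The point at 100% of that stretch is not the path's end: its energy stands 7.1 kcal/mol above the minimum at the product end of the path. The calculation gives a reaction energy in electronic energy between the minima at the two ends of the path at B3LYP-D3(BJ)/def2-SVP in the gas phase that comes to 0.6 kcal/mol. On the same geometries ωB97M-V/def2-TZVP gives this step a reaction energy of -3.4 kcal/mol. Whether the step is uphill or downhill therefore depends on the level.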